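`C/[CH:2]=[CH:1]/[CH:5]=[CH2:6].C1CC1[CH:7]=[O:3]`

A methyl group sits on C2, at one end of the diene, and a cyclopropyl ring sits on C7, the carbonyl carbon of the aldehyde, in `C/[CH:2]=[CH:1]/[CH:5]=[CH2:6].C1CC1[CH:7]=[O:3]>>C[C@H:2]1[CH:1]=[CH:5][CH2:6][C@H:7](C2CC2)[O:3]1`. The step drawn here, read from left to right, is a hetero-Diels-Alder reaction of a diene with a heterodienophile.

The diene, `C/[CH:2]=[CH:1]/[CH:5]=[CH2:6]`, is a chain of four carbons in the sequence C2, C1, C5, C6, with one double bond between C1 and C2 and another between C5 and C6, linked by the single bond C5-C1. C6 is a methylene end with two hydrogens. C2 carries one hydrogen and the methyl group, while C1 and C5 carry one hydrogen each. The heterodienophile, `C1CC1[CH:7]=[O:3]`, has its reacting double bond between C7 and O3. C7 bears one hydrogen and the cyclopropyl ring, a carbocycle of three atoms attached through one of its carbons, and O3 is a terminal oxygen.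

Two bonds form: C6-C7 joins the methylene end of the diene to the carbonyl carbon, and C2-O3 joins the methyl-bearing end to the oxygen. In the same step, C1-C2 drops to a single bond, C6-C5 drops to a single bond, C7-O3 drops to a single bond, and C5-C1 rises to a double bond. At the saddle point the reacting atoms form a ring of six atoms, and the transition state is exo.

The product, `C[C@H:2]1[CH:1]=[CH:5][CH2:6][C@H:7](C2CC2)[O:3]1`, contains a new six-membered ring of five carbons and one oxygen, with one carbon-carbon double bond. C2 now bears the methyl group and O3, C7 bears the cyclopropyl ring and O3, and both carbons are stereocentres as drawn.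

Both barriers are electronic energies in the gas phase, counted from the separated molecules, on geometries from B3LYP-D3(BJ)/def2-SVP. Between B3LYP-D3(BJ)/def2-SVP and B3LYP-D3(BJ)/def2-TZVP this step's barrier moves by +3.0 kcal/mol: from 22.6 kcal/mol to 25.6 kcal/mol. Its class, 638 steps computed alike, has a median of +3.9 kcal/mol for that change, with eight of ten from +3.0 kcal/mol to +4.9 kcal/mol: this step lies at the lower edge of that span. For a next step of this class computed alike: add the class's median to the barrier at B3LYP-D3(BJ)/def2-SVP and allow for 1.0 kcal/mol: so near the sum came to the barrier at B3LYP-D3(BJ)/def2-TZVP in eight of ten or more of these steps. Tried on this step: 26.5 kcal/mol expected, 25.6 kcal/mol found at B3LYP-D3(BJ)/def2-TZVP: off by 0.9 kcal/mol, inside the allowance.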